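Here is the molecule: `[NH:4](C(c1sc2c(cc(cc2n1)C(F)(F)F)[N+](=O)[O-])=[O:1])[C@H:8]([C:7](=[O:5])[N:2]1[CH2:6]CC[CH2:3]1)C[OH:9]`

Walk it from the nitro end. The nitro group and a trifluoromethyl group sit on a benzene ring fused to a thiazole ring, and the thiazole carbon between sulfur and nitrogen carries a carbonyl, with oxygen O1, bonded to the amide nitrogen N4, which holds H4. N4 leads to the stereocentre C8, whose hydroxymethyl arm ends in H9 and whose other branch is C7, the carbonyl carbon with oxygen O5. C7 is bonded to N2, the nitrogen of a pyrrolidine ring, and C7-N2 is the moving part. The step is a turn around the carbon-nitrogen bond of a tertiary amide. The ring methylenes C3 and C6 flank N2, one on each side. Behind the structures and energies stands OrbMol v2, which is a neural network potential.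

The forecaster had the drawing, the kind of step and a note on the starting form, and no number. It reasoned that donation from the N2 lone pair into the carbonyl gave C7-N2 real double-bond character, and that turning the bond broke this overlap and set the barrier. It took the nearly planar pyrrolidine nitrogen for a good donor, which pointed to a barrier somewhat above that of a simple dimethyl amide. It then weighed crowding of a ring methylene by the branched C8, which strained the starting form and eased the barrier, against O5 accepting a proton from H9 or H4, which favoured the polarised form and raised the barrier, while the pyramidal N2 at the saddle might take one of those protons back; it judged that these nearly cancelled. Because C3 and C6 are both methylene groups, it treated the end as the start with the ring flipped, and it put the end just above the start, apart only through ring pucker and small contacts with the chiral neighbour. It also pictured the axis stretching at the saddle as the nitrogen became a single-bonded, amine-like centre.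

Gas-phase electronic energy is meant, measured from the starting minimum, where nothing else is named. The turn has a barrier of 16.4 kcal/mol in electronic energy. A single starting conformer lies behind the barrier. For the barrier in electronic energy the forecast came to 16.5 kcal/mol, 0.1 kcal/mol too high. Alongside it stand a free energy barrier of 16.4 kcal/mol at 298 K and one atmosphere (low modes after Grimme) and a return barrier of 12.6 kcal/mol in electronic energy. OrbMol v2 approximates ωB97M-V with def2-TZVPD. Counted from the start, the final form is 3.8 kcal/mol higher in electronic energy. On the end minus the start in electronic energy the forecaster said 0.3 kcal/mol, which is 3.5 kcal/mol too low. In free energy at 298 K, end minus start is 4.4 kcal/mol.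

At the start C3 stands on the side of O5, and at the end C6 does. Only one of the two ways over the top was followed. At the start the torsion angle O5-C7-N2-C3 is about 0°, at the saddle point 61°, at the end about 170°. At the saddle point the torsion O5-C7-N2-C6 comes to -56°; it is about 180° at the start and about 5° at the end. At the saddle point C3 and C6 straddle the carbonyl plane and lean toward O5. C7-N2 passes from 1.35 Å through 1.44 Å in the transition state to 1.35 Å. For the axis at the transition state the guess, 1.44 Å, equals what was computed. The sum of the three bond angles at N2 goes from 360° at the start to about 330° at the saddle point and to 359° at the end. C7-O5 is 1.20 Å at the transition state, against 1.22 Å at the start and 1.22 Å at the end.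

Further along the chain, the contact H4···N2 is 3.4 Å at the start, 2.2 Å at the saddle and 2.6 Å at the end. At the transition state H9···O1 measures 2.1 Å; it is 3.1 Å at the start and 2.1 Å at the end. C8-C7 turns as well on the way. At the start the torsion angle N4-C8-C7-O5 is about -115°, at the saddle point 159°, at the end about 135°.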